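What has to happen to the bonds in `C[C:4](C)([CH:9]=O)[C:8](=O)[CH2:3]N>>C[C:4](C)=[C:8]=O.N[CH2:3][CH:9]=O`, and what does a calculation say of its barrier?

C3-C9 has to form, C4-C9 and C3-C8 have to break, and C4-C8 rises to a double bond. Steps of two public data sets, computed anew, with the same pattern of forming, breaking and order-changing bonds between the same elements make up its class.

Let us read the reactant, `C[C:4](C)([CH:9]=O)[C:8](=O)[CH2:3]N`, slowly. It is one open chain with no ring, and it carries two carbonyl groups and a primary amino group. C4 is a quaternary carbon: it bears two methyl groups, the formyl carbon C9 and the ketone carbon C8, and it carries no hydrogen. C9 bears its oxygen and one hydrogen. C8 bears its oxygen and stands between C4 and C3. C3 is a methylene carbon whose remaining bond goes to the amino nitrogen. All four reacting atoms are carbons: C8 and C9 are carbonyl carbons, whereas C3 and C4 are saturated. The amino group stays on C3, the two methyl groups stay on C4, and each carbonyl oxygen stays on its own carbon.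

At the saddle point the reacting atoms form a ring of four atoms, with C3, C4, C8 and C9 as its members.

One molecule gives two. New in `C[C:4](C)=[C:8]=O`, dimethylketene, is the double bond C4-C8, which leaves C8 bonded to C4 and its oxygen alone. New in `N[CH2:3][CH:9]=O`, aminoacetaldehyde, is C3-C9, which puts the aldehyde carbon on the methylene carbon that bears the amino group.

Both barriers are electronic energies in the gas phase, counted from the minimum at the reactant end of the path, on geometries from B3LYP-D3(BJ)/def2-SVP.

77.4 kcal/mol at M06-2X/def2-TZVP, 78.8 kcal/mol at ωB97M-V/def2-TZVP: this step's barrier moves by +1.4 kcal/mol between the two.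

The 413 steps of its class computed alike show +0.6 kcal/mol in the median for that change, eight of ten between -0.9 kcal/mol and +1.7 kcal/mol: this step lies inside that span.

Add the class's median to a barrier at M06-2X/def2-TZVP: in eight of ten or more of these steps the sum lay within 1.5 kcal/mol of the barrier at ωB97M-V/def2-TZVP; on a next step of the class allow for as much.

This step's own sum, 78.0 kcal/mol, misses its barrier at ωB97M-V/def2-TZVP by 0.8 kcal/mol: within the allowance; taken as it is, the barrier at M06-2X/def2-TZVP misses that at ωB97M-V/def2-TZVP by 1.4 kcal/mol; this step is itself among the 413 steps counted.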